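`CN1[CH2:7][CH:5]=[C:2](c2ccoc2)[CH2:9]1`

Notes to self, ring dehydrogenation. The ring nitrogen carries a methyl group and is bonded to C7 and C9, the two saturated ring carbons. C7 bears H7 and C9 bears H9. C5 is bonded to C7, C2 is bonded to C9, and C5 and C2 share the ring double bond. C2 also carries the furan ring.

The reaction as drawn: `CN1[CH2:7][CH:5]=[C:2](c2ccoc2)[CH2:9]1>>Cn1[cH:7][cH:5][c:2](-c2ccoc2)[cH:9]1.[H][H]`.

The step drawn here, read from left to right, is a loss of dihydrogen from a five-membered ring (a 1,4-elimination across the ring).

Reading across the arrow, H7-H9 forms, while H7-C7 and C9-H9 break. C7-C5 and C2-C9 rise to double bonds, and C5-C2 drops to a single bond.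

How hard should this be, from the drawing alone? The forecaster reasoned that two strong carbon-hydrogen bonds would have to break while the hydrogen-hydrogen bond would be only partly formed. The forecaster expected the gain from the new aromatic ring to arrive late. It thought that the nitrogen lone pair should ease the climb somewhat by stabilising partial positive charge at C7 and C9.

For the overall balance, the forecaster expected aromatization to be a strong driving force. It reasoned that this gain would have to pay for trading two carbon-hydrogen bonds for one hydrogen-hydrogen bond. It concluded that the step should be downhill.

Now the energies.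

The level is ωB97M-V/def2-TZVP//B3LYP-D3(BJ)/def2-SVP in the gas phase and the energies are given in electronic energy, unless something else is named; a barrier is counted from the reactant at its lowest located minimum.

The calculation finds a barrier in electronic energy above the reactant at its lowest located minimum at ωB97M-V/def2-TZVP//B3LYP-D3(BJ)/def2-SVP in the gas phase that comes to 49.4 kcal/mol.

The blind forecast of 45.0 kcal/mol for the barrier in electronic energy above the reactant at its lowest located minimum at ωB97M-V/def2-TZVP//B3LYP-D3(BJ)/def2-SVP in the gas phase came out 4.4 kcal/mol too low.

The overall balance comes out as a reaction energy of 7.7 kcal/mol in electronic energy between the separate, relaxed molecules of the two sides at ωB97M-V/def2-TZVP//B3LYP-D3(BJ)/def2-SVP in the gas phase.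

The blind forecast of -3.0 kcal/mol for the reaction energy in electronic energy between the separate, relaxed molecules of the two sides at ωB97M-V/def2-TZVP//B3LYP-D3(BJ)/def2-SVP in the gas phase came out 10.7 kcal/mol too low.

Next, keep the geometries and swap the level.

The barrier in electronic energy above the reactant at its lowest located minimum in the gas phase, always with the saddle point and the minima on both sides as optimised at B3LYP-D3(BJ)/def2-SVP, comes to 47.1 kcal/mol at B3LYP-D3(BJ)/def2-SVP, 50.4 kcal/mol at M06-2X/def2-TZVP, 46.5 kcal/mol at PBE0-D3(BJ)/def2-TZVP, 51.1 kcal/mol at ωB97X-D/6-311+G(d,p) and 49.4 kcal/mol at ωB97M-V/def2-TZVP.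

Now each one against the level of the geometries, starting with the Minnesota functional: in electronic energy in the gas phase, the change from B3LYP-D3(BJ)/def2-SVP to M06-2X/def2-TZVP//B3LYP-D3(BJ)/def2-SVP raises the barrier, counted from the reactant at its lowest located minimum, by 3.4 kcal/mol.

Then the hybrid with the dispersion correction: in electronic energy in the gas phase, the change from B3LYP-D3(BJ)/def2-SVP to PBE0-D3(BJ)/def2-TZVP//B3LYP-D3(BJ)/def2-SVP moves the barrier, counted from the reactant at its lowest located minimum, by 0.5 kcal/mol, which counts as about the same.

Finally, with the diffuse basis: in electronic energy in the gas phase, the change from B3LYP-D3(BJ)/def2-SVP to ωB97X-D/6-311+G(d,p)//B3LYP-D3(BJ)/def2-SVP raises the barrier, counted from the reactant at its lowest located minimum, by 4.1 kcal/mol.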